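On seeing the structures, the forecaster thought of an addition across the two ends of a conjugated chain. What can be read from the drawings alone? The reaction is `C[C:5](=[O:4])[C:7](C)=[C:6](N)N.[H][H]>>C/[C:5]([OH:4])=[C:7](\C)[CH:6](N)N`. The chain runs from O4 through C5 and C7 to C6, and C6 bears two amino groups. Ha-Hb breaks, O4-Ha forms and C6-Hb forms. C5-O4 drops to a single bond, C5-C7 rises to a double bond, and C6-C7 drops to a single bond. Counting the reacting atoms gives a ring of six.

The forecaster reasoned that the two amino groups would push electron density through C7 toward the carbonyl oxygen. It reasoned that C6 should then receive Hb as a hydride-like atom, and that O4 should receive Ha as a proton-like atom. The forecaster argued that this polarization should bring the barrier below that of an unsubstituted diene. The methyl groups were expected to count for nothing electronically. The forecaster judged that an energy-releasing step with such a barrier should have a central transition state. It expected proton transfer to oxygen to run in front, so that the oxygen-hydrogen distance would be the shorter of the two new contacts.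

What has to be known to test any of this? To begin with, who is who: partner A is `[H][H]`, which bears Hb and Ha, and partner B is `C[C:5](=[O:4])[C:7](C)=[C:6](N)N`, which bears O4, C5, C6 and C7. Next, whether the bonds change in one go or in portions; the calculation finds that the path runs in one stage. The saddle point itself is identified by a single imaginary frequency of 1496i cm-1.

Where do the atoms stand there? The calculation gives C6-Hb at 1.72 Å and O4-Ha at 1.22 Å and Ha-Hb at 1.02 Å at the transition state. For scale, the hydrogen molecule starts with Ha-Hb measuring 0.76 Å at the reactant end of the path. The finished bonds are C6-Hb measuring 1.11 Å at the product end of the path and O4-Ha measuring 0.99 Å.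

Distances alone do not tell how much bonding there is, and a second yardstick is needed: by bond order is meant the Wiberg bond order in the IAO basis, by charge the IAO charge, at B3LYP-D3(BJ)/def2-SVP. On that yardstick, the bond order of O4-Ha at the transition state, 0.45, is larger than that of C6-Hb, 0.32. The calculation also finds that at the transition state, C6-Hb is less advanced than O4-Ha. How far has the whole set of bonds come? The calculation finds that on average the three forming and breaking bonds stand at 51% of their change in bond order at the transition state.

Does the hydrogen molecule split into unlike parts? The calculation gives a charge of -0.21 e on Hb and a charge of 0.20 e on Ha. Is charge handed from one molecule to the other? The calculation puts a net charge of -0.01 e on partner A at the transition state. And the orbitals: the gap from the HOMO of partner B to the LUMO of partner A at B3LYP-D3(BJ)/def2-SVP, 7.2 eV, is smaller than the gap from the HOMO of partner A to the LUMO of partner B at B3LYP-D3(BJ)/def2-SVP, 11.4 eV.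

Only now comes the height of the climb, and a convention has to be fixed for it: barriers are counted from the separated molecules; unless something else is named they are given in electronic energy, in the gas phase, at ωB97M-V/def2-TZVP//B3LYP-D3(BJ)/def2-SVP. The calculation gives a barrier of 41.0 kcal/mol in electronic energy above the separated molecules at ωB97M-V/def2-TZVP//B3LYP-D3(BJ)/def2-SVP in the gas phase. With the geometry method itself it gives a barrier of 38.1 kcal/mol in electronic energy above the separated molecules at B3LYP-D3(BJ)/def2-SVP in the gas phase.

What is the climb spent on? As to bending the two molecules into shape, the electronic distortion energy of partner A at B3LYP-D3(BJ)/def2-SVP in the gas phase, 16.7 kcal/mol, is smaller than that of partner B, 30.0 kcal/mol. Against these costs the calculation sets an electronic interaction energy of -8.7 kcal/mol between the two distorted partners at the transition state at B3LYP-D3(BJ)/def2-SVP in the gas phase.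

That leaves the guesses, one at a time. On the barrier: the blind forecast of 32.0 kcal/mol for the barrier in electronic energy above the separated molecules at ωB97M-V/def2-TZVP//B3LYP-D3(BJ)/def2-SVP in the gas phase came out 9.0 kcal/mol too low. On the place of the saddle point along the path: the blind forecast that the transition state would be central holds: the transition state is central. On the carbon-hydrogen contact: the blind forecast of 1.45 Å for C6-Hb at the transition state came out 0.27 Å too short. On the oxygen-hydrogen contact: the forecast of 1.25 Å for O4-Ha came out 0.03 Å too long, which counts as a hit.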